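The bond that has to break in `c1coc([C@@H:3]2[CH:7]=[CH:1][O:9]2)n1>>c1coc(/[CH:3]=[CH:7]/[CH:1]=[O:9])n1` is O9-C3; O9-C1 rises to a double bond, C7-C3 rises to a double bond, and C1-C7 drops to a single bond. As drawn, from left to right, this step is a four-electron ring opening of a 2H-oxete. The reactant is a four-membered ring of O9, C1, C7 and C3, in which O9 is bonded to both C1 and C3, and C1 and C7 are joined by the double bond. C3 is a stereocentre bearing one hydrogen and an oxazole ring, attached through the oxazole carbon that lies between the ring oxygen and the ring nitrogen. C1 and C7 each carry one hydrogen. The product is an open chain: O9 is the oxygen of an aldehyde whose carbon is C1, and C7 and C3 form the alkene that joins this aldehyde to the oxazole, with C1 and the oxazole trans across it. The level is B3LYP-D3(BJ)/def2-SVP throughout, and the kind of energy is electronic; nothing was optimised in a solvent model: the gas-phase geometries are kept, and the energy in such a model is computed on them as they are; the zero of every barrier is the reactant at its lowest located minimum. This step's barrier stands at 18.0 kcal/mol in the gas phase and at 17.2 kcal/mol in a conductor-like polarizable continuum model of toluene: a change of -0.8 kcal/mol. Across the 318 steps counted in this class, the shift of the barrier has -0.9 kcal/mol as its median and -1.3 kcal/mol to -0.4 kcal/mol as the span of eight in ten; this step belongs to those counted and lies within that span. Should a further step of the class come up, the estimate of the barrier in the conductor-like model of toluene is the value in the gas phase less 0.9 kcal/mol; that estimate has a margin of 0.5 kcal/mol, the farthest that the span runs from its median; such a margin leaves the continuum model's own error aside; with 0.5 kcal/mol of margin on 0.9 kcal/mol, eight cases of ten share the sign of the shift, while its size runs from -1.3 kcal/mol to -0.4 kcal/mol. Worked through for this step, 18.0 kcal/mol less 0.9 kcal/mol equals 17.1 kcal/mol, beside 17.2 kcal/mol computed in the conductor-like model of toluene, so that 0.1 kcal/mol lies between the two, inside the margin; had nothing been taken off, 0.8 kcal/mol would lie between the two.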